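Notes to self on what the word barrier covers for one saddle point. Start from the drawing. The nitrile oxide `Clc1ccccc1[C:2]#[N+:6][O-:7]` carries an ortho-chlorophenyl group on C2, and O7 is its formally negative end. The alkene `O=C[C:5](Cl)=[CH2:1]` has a chlorine and a formyl group on C5, while C1 is a plain methylene end. C2-C5 forms and O7-C1 forms, giving the five-membered ring of `O=C[C@@:5]1(Cl)[C:2](c2ccccc2Cl)=[N:6][O:7][CH2:1]1`; C5 ends up with four non-hydrogen neighbours. At the transition state the reacting atoms form a ring of five atoms, and the formyl group's carbonyl is s-trans to the reacting double bond beside it.

The forecaster reasoned that the alkene should take up electron density from the dipole easily, which should keep the climb down. It reasoned, mistakenly, that this orientation would give away some of that help, when in fact joining the nucleophilic O7 to the electrophilic C1 is the matched pairing for that donation; it also reasoned that the groups on C5 and C2 would get in each other's way. The forecaster expected a climb somewhat above that of an unencumbered nitrile oxide addition. For the reaction energy the forecaster argued that trading two pi bonds for two sigma bonds should release a lot of energy. It thought that losing the enal conjugation and building the quaternary carbon would take some of this back.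

Convention for everything below: barriers are counted from the separated molecules; unless something else is named they are given in electronic energy, in the gas phase, at ωB97M-V/def2-TZVP//B3LYP-D3(BJ)/def2-SVP. The saddle point comes out with a 9.5 kcal/mol barrier in electronic energy above the separated molecules at ωB97M-V/def2-TZVP//B3LYP-D3(BJ)/def2-SVP in the gas phase. On the height of the climb, the blind forecast of 14.0 kcal/mol for the barrier in electronic energy above the separated molecules at ωB97M-V/def2-TZVP//B3LYP-D3(BJ)/def2-SVP in the gas phase lies 4.5 kcal/mol over the calculated value. The blind forecast of -42.0 kcal/mol for the reaction energy in electronic energy between the separate, relaxed molecules of the two sides at ωB97M-V/def2-TZVP//B3LYP-D3(BJ)/def2-SVP in the gas phase lies 0.9 kcal/mol under the calculated value and counts as a hit.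

Now the kinds of energy, one after another. With zero-point energy, going from electronic energy to electronic energy with zero-point energy at B3LYP-D3(BJ)/def2-SVP in the gas phase moves the barrier, counted from the separated molecules, by 0.8 kcal/mol, which counts as about the same. The enthalpy of activation is the enthalpy difference between saddle point and starting molecules, meaning electronic energy plus zero-point and thermal terms. For this step, going from electronic energy to enthalpy at B3LYP-D3(BJ)/def2-SVP in the gas phase moves the barrier, counted from the separated molecules, by 0.3 kcal/mol, which counts as about the same. The free energy is the next stop: going from electronic energy to free energy (harmonic, 1 atm) at B3LYP-D3(BJ)/def2-SVP in the gas phase raises the barrier, counted from the separated molecules, by 14.5 kcal/mol. Treating the low modes after Grimme, the same saddle point has a 24.6 kcal/mol barrier in free energy (low modes after Grimme, 1 atm) above the separated molecules at ωB97M-V/def2-TZVP//B3LYP-D3(BJ)/def2-SVP in the gas phase. Switching the standard state leaves a 22.7 kcal/mol barrier in free energy (low modes after Grimme, 1 M) above the separated molecules at ωB97M-V/def2-TZVP//B3LYP-D3(BJ)/def2-SVP in the gas phase.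

Then the level of theory, same geometries throughout: keeping the structures of the saddle point and of the minima on both sides as B3LYP-D3(BJ)/def2-SVP gave them, the barrier in electronic energy above the separated molecules in the gas phase is 6.1 kcal/mol at B3LYP-D3(BJ)/def2-SVP, 8.8 kcal/mol at B3LYP-D3(BJ)/def2-TZVP, 9.4 kcal/mol at M06-2X/6-31G(d), 11.1 kcal/mol at ωB97X-D/def2-SVP and 9.5 kcal/mol at ωB97M-V/def2-TZVP.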